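For the step `[CH:2]#[N+:4][NH-:7].COC[C:9](C(=O)OC)=[O:1]>>COC[C@:9]1(C(=O)OC)[NH:7][N:4]=[CH:2][O:1]1`, what barrier and reaction energy does each level give on the structures of one optimisation, and by how much does each barrier differ from that of the level that produced those structures?

Two bonds have to be made, C2-O1 and N7-C9, and as drawn none breaks outright. C2 is the carbon that carries the single hydrogen at one end of `[CH:2]#[N+:4][NH-:7]`. N7 stands at the other end, with its own hydrogen and the negative formal charge, and N4, with the positive formal charge, lies between them. In `COC[C:9](=[O:1])C(=O)OC`, O1 and C9 are the two atoms of the carbonyl group outside the ester, and C9 also carries the methoxymethyl group and the ester group. O1-C9 drops to a single bond. C2-N4 is drawn triple on the left and double on the right. The two new bonds tie the chain of three atoms C2, N4 and N7 to O1 and C9, and the five-membered ring of `COC[C@:9]1(C(=O)OC)[NH:7][N:4]=[CH:2][O:1]1` closes, with both groups of C9 kept on that ring atom.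

As drawn, from left to right, this step is a 1,3-dipolar cycloaddition of a nitrile imine to a carbonyl group.

The saddle point and the minima on both sides were optimised at B3LYP-D3(BJ)/def2-SVP, and every other level here is a single point on those structures. At the saddle point the reacting atoms form a ring of five atoms. What does each level give for the barrier? What does each give for the reaction energy? How far does each single-point barrier lie from the barrier at the level of the optimisation?

The level is B3LYP-D3(BJ)/def2-SVP in the gas phase and the energies are given in electronic energy, unless something else is named; a barrier is counted from the separated molecules. The reference point is a barrier in electronic energy above the separated molecules at B3LYP-D3(BJ)/def2-SVP in the gas phase that comes to 2.1 kcal/mol. The calculation gives a barrier in electronic energy above the separated molecules at M06-2X/6-311+G(d,p)//B3LYP-D3(BJ)/def2-SVP in the gas phase that comes to 3.5 kcal/mol. Beside it stands a barrier in electronic energy above the separated molecules at ωB97X-D/6-311+G(d,p)//B3LYP-D3(BJ)/def2-SVP in the gas phase that comes to 5.4 kcal/mol. The remaining single point yields a barrier in electronic energy above the separated molecules at ωB97M-V/def2-TZVP//B3LYP-D3(BJ)/def2-SVP in the gas phase that comes to 4.1 kcal/mol.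

Now the reaction energies, in the same order of levels. The reference here is a reaction energy in electronic energy between the separate, relaxed molecules of the two sides at B3LYP-D3(BJ)/def2-SVP in the gas phase that comes to -54.9 kcal/mol. Next comes a reaction energy in electronic energy between the separate, relaxed molecules of the two sides at M06-2X/6-311+G(d,p)//B3LYP-D3(BJ)/def2-SVP in the gas phase that comes to -60.4 kcal/mol. Beside it stands a reaction energy in electronic energy between the separate, relaxed molecules of the two sides at ωB97X-D/6-311+G(d,p)//B3LYP-D3(BJ)/def2-SVP in the gas phase that comes to -57.8 kcal/mol. The remaining single point yields a reaction energy in electronic energy between the separate, relaxed molecules of the two sides at ωB97M-V/def2-TZVP//B3LYP-D3(BJ)/def2-SVP in the gas phase that comes to -60.7 kcal/mol.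

That leaves the last part of the question, the shift of each barrier, taken once more in the same order. Taking the levels one at a time, going from B3LYP-D3(BJ)/def2-SVP to M06-2X/6-311+G(d,p)//B3LYP-D3(BJ)/def2-SVP, in electronic energy in the gas phase, raises the barrier, counted from the separated molecules, by 1.4 kcal/mol. Next, going from B3LYP-D3(BJ)/def2-SVP to ωB97X-D/6-311+G(d,p)//B3LYP-D3(BJ)/def2-SVP, in electronic energy in the gas phase, raises the barrier, counted from the separated molecules, by 3.3 kcal/mol. Finally, going from B3LYP-D3(BJ)/def2-SVP to ωB97M-V/def2-TZVP//B3LYP-D3(BJ)/def2-SVP, in electronic energy in the gas phase, raises the barrier, counted from the separated molecules, by 2.0 kcal/mol.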